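What sits on the reacting atoms of `Fc1ccc([C:2]#[N+:9][CH2-:6])cc1.COC(=O)OC[C:3]#[CH:5]>>COC(=O)OC[C:3]1=[CH:5][CH2:6][N:9]=[C:2]1c1ccc(F)cc1`? C2 bears a para-fluorophenyl ring and is joined through N9 to the methylene end C6. N9 carries the formal positive charge and C6 the formal negative one. On the other partner, C3 bears the methylene group of the methyl carbonate, and C5 bears a hydrogen. Two bonds must form, C2-C3 and C6-C5. The drawn product carries a five-membered ring.

As drawn, from left to right, this step is a 1,3-dipolar cycloaddition of a nitrile ylide to an alkyne.

How high should the climb be? The forecaster reasoned that this ylide ranked among the most reactive dipoles. It reasoned that C6 would push electrons into the alkyne. The carbonate-bearing methylene group should lower the acceptor orbital of the alkyne a little. The fluorophenyl group on C2 was thought to raise the barrier somewhat. The forecaster expected a low barrier all the same.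

And how much energy should the step release? The forecaster reasoned that two weak pi systems would become two strong sigma bonds. It expected a strongly exothermic step, with an alkene and an imine conjugated in the new ring.

Now the climb itself. Unless something else is named, an energy here is an electronic energy at ωB97M-V/def2-TZVP on geometries from B3LYP-D3(BJ)/def2-SVP in the gas phase, and a barrier is counted from the separated molecules. In the calculation, the step has a barrier in electronic energy above the separated molecules at ωB97M-V/def2-TZVP//B3LYP-D3(BJ)/def2-SVP in the gas phase that comes to 5.4 kcal/mol.

The blind forecast of 8.5 kcal/mol for the barrier in electronic energy above the separated molecules at ωB97M-V/def2-TZVP//B3LYP-D3(BJ)/def2-SVP in the gas phase was 3.1 kcal/mol too high.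

How far does that number move with the level? The geometries stay as they are while functional and basis set change. With the saddle point and the minima on both sides kept as optimised at B3LYP-D3(BJ)/def2-SVP, the barrier in electronic energy above the separated molecules in the gas phase comes to 2.5 kcal/mol at B3LYP-D3(BJ)/def2-SVP, 4.1 kcal/mol at B3LYP-D3(BJ)/def2-TZVP, 5.0 kcal/mol at ωB97X-D/def2-SVP, 6.5 kcal/mol at ωB97X-D/def2-TZVP and 5.4 kcal/mol at ωB97M-V/def2-TZVP.

Take the basis set alone: set against B3LYP-D3(BJ)/def2-SVP, B3LYP-D3(BJ)/def2-TZVP//B3LYP-D3(BJ)/def2-SVP raises the barrier, counted from the separated molecules, by 1.6 kcal/mol, both in electronic energy in the gas phase. Take the functional alone: set against B3LYP-D3(BJ)/def2-SVP, ωB97X-D/def2-SVP//B3LYP-D3(BJ)/def2-SVP raises the barrier, counted from the separated molecules, by 2.5 kcal/mol, both in electronic energy in the gas phase. Now exchange functional and basis set at once: set against B3LYP-D3(BJ)/def2-SVP, ωB97X-D/def2-TZVP//B3LYP-D3(BJ)/def2-SVP raises the barrier, counted from the separated molecules, by 4.0 kcal/mol, both in electronic energy in the gas phase.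

Solvent comes last, through two continuum models. For the first, going from the gas phase to a conductor-like polarizable continuum model of toluene at B3LYP-D3(BJ)/def2-SVP, in electronic energy, moves the barrier, counted from the separated molecules, by 0.6 kcal/mol, which counts as about the same. For the second, going from the gas phase to the SMD (solvation model based on density) continuum model of toluene at B3LYP-D3(BJ)/def2-SVP, in electronic energy, moves the barrier, counted from the separated molecules, by 1.0 kcal/mol, which counts as about the same.

Where does the step lead? The path ends with a reaction energy of -93.1 kcal/mol in electronic energy between the minima at the two ends of the path at ωB97M-V/def2-TZVP//B3LYP-D3(BJ)/def2-SVP in the gas phase. The same minima also show a reaction energy of -89.4 kcal/mol in electronic energy between the minima at the two ends of the path at B3LYP-D3(BJ)/def2-SVP in the gas phase. The step also has a reaction energy of -97.9 kcal/mol in electronic energy between the separate, relaxed molecules of the two sides at ωB97M-V/def2-TZVP//B3LYP-D3(BJ)/def2-SVP in the gas phase.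

The blind forecast of -66.0 kcal/mol for the reaction energy in electronic energy between the separate, relaxed molecules of the two sides at ωB97M-V/def2-TZVP//B3LYP-D3(BJ)/def2-SVP in the gas phase was 31.9 kcal/mol too high.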